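`[RhH:1]<-1(<-[C-]#[O+])(<-[P](C2CCCCC2)(C2CCCCC2)C2CCCCC2)(<-[CH2:3]=[CH:2]1Cn1nc(cn1)[C@H]1CCCNC1)<-[C-:5]#[O+]`

Both sides of this step keep the same tail: a methylene on C2 carrying a triazole ring, which in turn carries a piperidine ring. How much does it cost to put H1 on the alkene? Start from the step itself: `[RhH:1]<-1(<-[C-]#[O+])(<-[P](C2CCCCC2)(C2CCCCC2)C2CCCCC2)(<-[CH2:3]=[CH:2]1Cn1nc(cn1)[C@H]1CCCNC1)<-[C-:5]#[O+]>>[Rh:1]([C@@H:2]([CH3:3])Cn1nc(cn1)[C@@H]1CNCCC1)(<-[C-:5]#[O+])(<-[C-]#[O+])<-[P](C1CCCCC1)(C1CCCCC1)C1CCCCC1`. In kind, the step is an insertion of an alkene into a rhodium-hydrogen bond that gives the branched alkyl. In the drawing C3-H1 forms while Rh1-H1 and Rh1-C3 break. Behind energies and structures stands OrbMol v2, a neural network potential. At the start Rh1 bears tricyclohexylphosphine and two carbon monoxide ligands, and H1 and the side-on alkene fill its remaining places. At the start the alkene lies across the line from Rh1 to H1, so its turn is part of the climb.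

Given the drawing, the kind of step and a note on the starting form, but no number, the forecaster took the start for a saturated hydride whose carbon monoxide ligands pulled electrons off the metal, leaving the alkene electrophilic and ready to accept H1. It split the cost into parts: the alkene first had to turn about its axis until it lay parallel to Rh1-H1, giving up back-donation, and only then could H1 pass to the terminal C3 while Rh1 stayed on C2. It thought the phosphine would crowd the branched geometry, with the methylene on C2 forced past it, and that this would push the barrier a little above that of a simple terminal alkene, though the electron-withdrawing nitrogen nearby would win some of that back by steadying the bond from C2 to rhodium. It judged the step mildly downhill, with a carbon-hydrogen bond and a metal-carbon bond replacing the metal-hydride and alkene pi bonds, and with the gain limited by lost coordination and strain at the secondary carbon. For the saddle point it pictured a compact arrangement shared among Rh1, H1 and C3, with Rh1-H1 stretched only slightly and C3-H1 still long.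

Now for the calculation. OrbMol v2 approximates ωB97M-V/def2-TZVPD; a small network taught at that level on similar steps corrected its electronic energies. With that in hand, here is your answer. The zero is the first minimum, with gas-phase electronic energy. The step asks for a climb of 14.9 kcal/mol to the saddle point. One initial conformer stands behind the barrier. For the barrier the forecast stood at 12.5 kcal/mol, 2.4 kcal/mol too low. Counted from the start, the final form is 6.6 kcal/mol lower, and that leaves a return barrier of 21.5 kcal/mol. The forecast of -4.0 kcal/mol for the end minus the start lay 2.6 kcal/mol too high. Electronic energies include no zero-point energy, and a hydrogen moves in this step. Forms with the ligands rearranged were not computed.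

Follow H1 next, the atom that changes partners. Rh1-H1 is 1.56 Å in the starting form and 1.61 Å at the top of the barrier. On Rh1-H1 in the transition state the forecaster said 1.64 Å, which is 0.03 Å too long. C3-H1 is 1.61 Å at the top of the barrier and 1.09 Å in the final form. For C3-H1 at the transition state the forecast stood at 1.65 Å, 0.04 Å too long. Then look at the carbons of the alkene. Rh1-C3 comes to 2.26 Å at the top of the barrier. C2-C3 runs from 1.39 Å through 1.43 Å at the top of the barrier to 1.53 Å. C2 stays on rhodium on both sides of the step. Rh1-C2 is 2.14 Å at the top of the barrier. Among the ligands, follow the carbon monoxide labelled C5. Rh1-C5 moves from 1.92 Å in the starting form to 1.96 Å at the top of the barrier. Finish with the angles around H1. The angle C2-Rh1-H1 measures 76° at the top of the barrier, and the angle Rh1-H1-C3 is 89° at the top of the barrier.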